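Bonds to settle in `C[CH:6]([OH:5])[CH:2](N)O>>N[CH2:2]O.C[CH:6]=[O:5]`: C2-H5 has to be made, while O5-H5 and C2-C6 have to be broken. Steps of two public data sets, computed anew, with the same pattern of forming, breaking and order-changing bonds between the same elements make up its class. The reactant is an open chain of three carbons, a propane diol that also carries an amino group, neutral as drawn, with no configuration specified at either of its two substituted carbons. C6 is the middle carbon of the chain. It bears an unlabelled methyl group, one hydrogen of its own, the hydroxyl oxygen O5, and its neighbour C2. H5 is the hydrogen of that hydroxyl group. C2 is the far end of the chain and bears one hydrogen, an amino group and a second hydroxyl group. Those two groups are unlabelled, and none of their bonds is among the ones that change. The reacting atoms are therefore two neighbouring carbons, one oxygen and one hydrogen, and the hydrogen sits on the oxygen at C6 as drawn. The step takes H5 off O5 and puts it on C2, and C2-C6 breaks, which cuts the chain in two. C6-O5 rises to a double bond. One neutral molecule thus gives two neutral molecules, and neither has a ring as drawn. One is aminomethanol, `N[CH2:2]O`, in which C2 has the former H5 as a new second hydrogen. The other is acetaldehyde, `C[CH:6]=[O:5]`, whose new feature is the carbonyl group at C6, with O5 now bearing no hydrogen. In the optimised saddle point, the reacting atoms C2, C6, O5 and H5 form a ring of four atoms. Counted from the minimum at the reactant end of the path: electronic energies, gas phase, geometries from B3LYP-D3(BJ)/def2-SVP throughout. From B3LYP/def2-SVP to B3LYP-D3(BJ)/def2-SVP this step's barrier goes from 93.2 kcal/mol to 93.4 kcal/mol: by +0.2 kcal/mol. The 194 steps of its class computed alike show 0.0 kcal/mol in the median for that change, eight of ten between -0.4 kcal/mol and +0.4 kcal/mol: this step lies inside that span. The class's median move, 0.0 kcal/mol, is small: what counts on a next step of this class computed alike is the allowance: the barrier at B3LYP/def2-SVP with the median added came within 0.4 kcal/mol of the barrier at B3LYP-D3(BJ)/def2-SVP in eight of ten or more of these steps. For this step too the sum came within the allowance: 93.2 kcal/mol, 0.2 kcal/mol from its barrier at B3LYP-D3(BJ)/def2-SVP; taken as it is, the barrier at B3LYP/def2-SVP misses that at B3LYP-D3(BJ)/def2-SVP by 0.2 kcal/mol; this step is one of the 194 steps counted.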